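What the forecaster had in front of it were the structures, the bonds that change, the level of theory and the medium; what it lacked was any number from the calculation. The step as drawn is `CCC[C@H:1]([CH:8]=[CH2:2])[S:5][C:3]#[N:9]>>CCC/[CH:1]=[CH:8]/[CH2:2][N:9]=[C:3]=[S:5]`. The step drawn here, read from left to right, is a [3,3]-sigmatropic rearrangement of an allylic cyanate or thiocyanate to an isocyanate or isothiocyanate. On the left, C1 carries a propyl chain, a vinyl group made of C8 and C2, and S5, and S5 in turn holds the cyano group of C3 and N9. On the right, C1 and C8 share the double bond, C2 is a methylene end bound to N9, and N9, C3 and S5 make up the isothiocyanate group. The drawing therefore demands that N9-C2 forms and S5-C1 breaks. C8-C2 drops to a single bond, N9-C3 drops to a double bond, C1-C8 rises to a double bond, and C3-S5 rises to a double bond.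

The forecaster reasoned that the propyl group on C1 would lend the breaking end some carbocation-like stabilization. It reasoned that S5-C1 should be substantially stretched at the transition state, and that N9-C2 should still be rather long. Bonds to sulfur were thought to be long and soft to begin with, so the breaking distance should be the greater of the two. The forecaster expected the forming bond to the small nitrogen to be noticeably shorter. The forecaster argued that the more stable isothiocyanate and the more substituted double bond would make the step exothermic, and that this should pull the transition state toward the reactant side. It judged that the reorganization of the cumulene unit would keep the transition state close to the middle, and that the transition state should be central. For the barrier, the forecaster expected a step that mild heating could drive, with the alkyl group helping the loosening bond.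

The calculation locates a saddle point with a single imaginary frequency of 250i cm-1. The new bond ends up as N9-C2 measuring 1.43 Å at the product end of the path. The saddle point has N9-C2 measuring 2.17 Å at the transition state, and the forecast of 2.25 Å for N9-C2 turned out 0.08 Å too long, which counts as a hit. The breaking bond starts from S5-C1 measuring 1.89 Å at the reactant end of the path. Its stretched form is S5-C1 measuring 2.63 Å at the transition state: the forecast of 2.50 Å for S5-C1 turned out 0.13 Å too short, which counts as a hit. Within the imaginary mode, N9-C2 makes up 77% of the stretching of the two forming and breaking bonds in the imaginary mode, and S5-C1 makes up 23% of the stretching of the two forming and breaking bonds in the imaginary mode.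

For the electronic structure of the saddle point, by bond order is meant the Wiberg bond order in the IAO basis, by charge the IAO charge, at B3LYP-D3(BJ)/def2-SVP. The two bonds drawn as forming and breaking carry N9-C2 with a bond order of 0.29 at the transition state and S5-C1 with a bond order of 0.30. In the sulfur, carbon and nitrogen unit stand C3-S5 with a bond order of 1.51 and N9-C3 with a bond order of 2.41. The carbon chain has C1-C8 with a bond order of 1.48 and C8-C2 with a bond order of 1.46. One charge shift leads from a charge of 0.21 e on S5 at the reactant end of the path to a charge of -0.03 e on S5 at the transition state. Another leads from a charge of -0.23 e on N9 at the reactant end of the path to a charge of -0.30 e on N9 at the transition state.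

How far each bond has travelled comes next: N9-C2 has covered 29% of the way to its product bond order, while S5-C1 has covered 67% of the way to its product bond order. S5-C1 is further along than N9-C2 at the transition state. On average the two forming and breaking bonds stand at 48% of their change in bond order at the transition state. The blind forecast that the transition state would be central holds: the saddle point is central. The path has a single stage.

What remains is the energy of the step. Unless something else is named, an energy here is an electronic energy at PBE0-D3(BJ)/def2-TZVP on geometries from B3LYP-D3(BJ)/def2-SVP in the gas phase and a barrier is counted from the minimum at the reactant end of the path. The two ends of the path are separated by a reaction energy of -8.8 kcal/mol at PBE0-D3(BJ)/def2-TZVP//B3LYP-D3(BJ)/def2-SVP in the gas phase, in electronic energy, between the minima at the two ends of the path. The climb itself comes out as a barrier of 20.6 kcal/mol at PBE0-D3(BJ)/def2-TZVP//B3LYP-D3(BJ)/def2-SVP in the gas phase, in electronic energy, above the minimum at the reactant end of the path. The blind forecast of 26.0 kcal/mol for the barrier in electronic energy above the minimum at the reactant end of the path at PBE0-D3(BJ)/def2-TZVP//B3LYP-D3(BJ)/def2-SVP in the gas phase turned out 5.4 kcal/mol too high.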